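Student: If I close `C=C/C(O)=N/C` into a small ring, where along the path does the transition state sit, and how high is it?

Tutor: Start with what the drawing tells you. With labels the reactant is `C/[N:9]=[C:2](\O)[CH:8]=[CH2:5]`. N9 carries a methyl group and is doubly bonded to C2. C2 carries a hydroxyl group and is singly bonded to C8. C8 bears one hydrogen and is doubly bonded to the methylene end C5. The four atoms N9, C2, C8 and C5 make a chain with a double bond at each end. The product is `C[N:9]1[CH2:5][CH:8]=[C:2]1O`, a ring of four atoms with the methyl group still on nitrogen and the hydroxyl group still on C2. One bond is new: C5-N9 forms. Within the chain, C8-C5 drops to a single bond, C2-C8 rises to a double bond, and C2-N9 drops to a single bond. At the transition state the reacting atoms form a ring of four atoms.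

What would one expect from the structures alone? A forecaster who saw no numbers reasoned that the closure gives up a conjugated chain for a small ring with a double bond inside it. It thought that the hydroxyl and methyl groups would do nothing to ease this. The forecaster argued that the forward barrier should be the ring-opening barrier with the cost of the reaction on top, so a hard step was expected. It reasoned that such a costly closure should push the transition state toward the product geometry. The forecaster pictured the new bond and the shift of the double bonds as one motion, so that the path should have no separate phases.

Now walk along the path. Two conventions come before any value. For the energies, unless something else is named, an energy here is an electronic energy at B3LYP-D3(BJ)/def2-SVP in the gas phase, and a barrier is counted from the minimum at the reactant end of the path. For the bonds, by bond order is meant the Wiberg bond order in the IAO basis, by charge the IAO charge.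

Look at the two chain ends, C5 and N9, near the start: at 2% of the stretch of the path in which the bonds change the electronic energy at B3LYP-D3(BJ)/def2-SVP in the gas phase is 30.8 kcal/mol above the minimum at the reactant end of the path, with C5-N9 at 2.35 Å (bond order 0.13). Keep your eye on the same pair of atoms and move on to the top of the profile, where at 48% of that stretch the energy is 48.8 kcal/mol, with C5-N9 at 2.02 Å (bond order 0.56).

That top defines the climb. The calculation gives a barrier in electronic energy above the minimum at the reactant end of the path at B3LYP-D3(BJ)/def2-SVP in the gas phase that comes to 48.8 kcal/mol. On the same geometries the second method yields a barrier in electronic energy above the minimum at the reactant end of the path at ωB97M-V/def2-TZVP//B3LYP-D3(BJ)/def2-SVP in the gas phase that comes to 49.5 kcal/mol.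

As for the height, the blind forecast of 47.0 kcal/mol for the barrier in electronic energy above the minimum at the reactant end of the path at B3LYP-D3(BJ)/def2-SVP in the gas phase lies 1.8 kcal/mol under the calculated value and counts as a hit. Your question about the place of the saddle point comes next: the blind forecast that the transition state would be late does not hold: judged by how far the bond changes have come, the transition state is central. The forecast that the path would run in one stage holds: the path has a single stage.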